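Which groups sit on the reacting atoms? The step as drawn is `O=[N+]([O-])c1cccc([S@@:7]([CH2:8][CH:1]=[CH2:3])=[O:5])c1>>O=[N+]([O-])c1cccc([S:7][O:5][CH2:3][CH:1]=[CH2:8])c1`.

The step drawn here, read from left to right, is a [2,3]-sigmatropic rearrangement of an allylic sulfoxide or selenoxide (the Mislow-Evans type).

What does the reactant carry at sulfur and along its chain? The reactant is a sulfoxide. S7 bears O5, the methylene carbon C8 and a benzene ring, and the ring has a nitro group meta to the carbon bonded to S7. S7 is drawn with a defined configuration. C8 is joined to C1, which bears one hydrogen and is double-bonded to the terminal methylene carbon C3.

What does the product carry? It is a sulfenate ester. S7 is bonded to the benzene ring and to O5, and O5 to C3. C3 is joined to C1, and C1 is double-bonded to C8, a terminal methylene carbon in this structure.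

Which bonds change? C3-O5 forms and C8-S7 breaks. C1-C8 rises to a double bond, C3-C1 drops to a single bond, and S7-O5 drops to a single bond.

Which atoms make up the saddle point's ring? S7, O5, C3, C1 and C8 form a ring of five atoms there.

Nothing was optimised in a solvent model: the gas-phase geometries are kept, and the energy in such a model is computed on them as they are; barriers are heights above the reactant at its lowest located minimum; the level is B3LYP-D3(BJ)/def2-SVP throughout, and the kind of energy is electronic.

The barrier of this step is 11.2 kcal/mol in the gas phase, 12.5 kcal/mol in a conductor-like polarizable continuum model of toluene: a change of +1.3 kcal/mol.

Looking at all 157 counted steps of this class, the same change of medium shifts the barrier by +1.5 kcal/mol in the median, and by +1.0 kcal/mol to +1.8 kcal/mol in eight of ten; this step is one of the counted; it lies within that span.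

Should a further step of the class come up, the estimate of the barrier in the conductor-like model of toluene is the value in the gas phase plus 1.5 kcal/mol; the margin that goes with the estimate is 0.5 kcal/mol, the farthest that the span runs from its median; the margin speaks of the shift alone and leaves open whether the continuum model is right.

Worked through for this step, 11.2 kcal/mol plus 1.5 kcal/mol equals 12.7 kcal/mol; the calculation in the conductor-like model of toluene gives 12.5 kcal/mol, so that 0.2 kcal/mol lies between the two, inside the margin; with nothing added the gap would be 1.3 kcal/mol. With the geometries unchanged, a better level, ωB97M-V/def2-TZVP, gives this step a gas-phase barrier of 23.5 kcal/mol.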